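Problem as set: take the step `C[CH:5]1C[CH:4]1[CH:1](N)[CH:8]=O>>C[CH:5](C/[CH:4]=[CH:1]\N)[CH:8]=O`. How high is the barrier, and how long are C5-C4, C8-C1 and C5-C8 at the transition state? On the convention wanted: energies are given in electronic energy at B3LYP-D3/TZVP in the gas phase, unless something else is named, and a barrier is counted from the reactant as the data set optimised it on its own. The energies are the RGD1 data set's own, at B3LYP-D3/TZVP; the set assigned the saddle point to this reaction with a trained classifier and reports no path followed from it at a DFT level; bond orders and charges are ours, at B3LYP-D3(BJ)/def2-SVP on the data set's geometries. The data set lists this step in the opposite direction: the side told here as the reactant is the one that it lists as the product, and the barrier told here is counted from the data set's own energies of the saddle point and of that side.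

Solution, beginning with the drawn structures. The reactant `C[CH:5]1C[CH:4]1[CH:1](N)[CH:8]=O` is a three-membered carbon ring. C5 is a ring atom and carries a methyl group. C4 is a ring atom too and carries the side chain. That chain begins with C1, which bears the amino group and the formyl carbon C8. The product `C[CH:5]([CH:8]=O)C/[CH:4]=[CH:1]\N` is an open chain. Setting the two pictures side by side gives the list of changes. The ring bond C5-C4 breaks. The bond C8-C1 breaks as well. A new bond C5-C8 forms, so the formyl group stands on the carbon with the methyl group in the product. C1-C4 rises to a double bond, and the amino group on C1 then sits on an alkene carbon. The four reacting atoms C5, C4, C1 and C8 make up a ring of four atoms at the saddle point. All of this happens in one step with one saddle point to describe.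

What kind of saddle point should that be? The forecaster pictured a shift of the formyl group in which the ring bond plays the part that an alkene usually plays. It reasoned that four electrons in a cyclic array could not spread out well over the reacting atoms, so the cost of the shift should be high. The forecaster thought that the amino group would support C1 as the formyl carbon leaves it, and that the carbonyl group could take up electron density from the opening ring bond. It also expected opening of the small ring and the new enamine to make the product the more stable side, which should take something off the barrier. For the geometry, the forecaster expected a ring bond stretched a good deal and a new bond to the formyl carbon of about the same length.

Now the energies. For the climb the calculation gives a barrier of 62.0 kcal/mol in electronic energy at B3LYP-D3/TZVP in the gas phase (above the reactant as the data set optimised it on its own). On the barrier: the blind forecast of 46.0 kcal/mol for the barrier in electronic energy at B3LYP-D3/TZVP in the gas phase (above the reactant as the data set optimised it on its own) came out 16.0 kcal/mol too low. For the balance between the two sides the calculation gives a -17.0 kcal/mol reaction energy in electronic energy at B3LYP-D3/TZVP in the gas phase (between the molecules of the two sides, each as the data set optimised it on its own). The way back then shows a 79.0 kcal/mol reverse barrier in electronic energy at B3LYP-D3/TZVP in the gas phase (above the product as the data set optimised it on its own).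

Next the geometry of the four-atom ring. The calculation puts the three distances at 2.04 Å for C5-C4 and 1.76 Å for C8-C1 and 2.08 Å for C5-C8 at the transition state. On the ring bond: the forecast of 2.15 Å for C5-C4 came out 0.11 Å too long, which counts as a hit. On the new bond to the formyl carbon: the forecast of 2.05 Å for C5-C8 came out 0.03 Å too short, which counts as a hit. A point to keep for later is the bond that the formyl carbon gives up: C8-C1 at the transition state, 1.76 Å, is shorter than C5-C8, 2.08 Å.

How far has each bond changed at the saddle point? A note on definitions before that: the bond orders are of Wiberg's kind, in the IAO basis and the charges are IAO charges, at B3LYP-D3(BJ)/def2-SVP on the data set's geometries. For the ring bond and the old formyl bond, the bond order of C5-C4 at the transition state, 0.27, is smaller than that of C8-C1, 0.58. In shares of change, C5-C4 stands at 73% of its change in bond order at the transition state, and C8-C1 stands at 40% of its change in bond order. For the new bond, C5-C8 stands at 44% of its change in bond order. The bond that becomes the alkene appears as C1-C4 with a bond order of 1.18. Averaged over the set, the three forming and breaking bonds have made 52% of their change in bond order on average, and the transition state is central. What do the charges say about the migrating carbon and the atom that receives it? The calculation finds C8 with a charge of 0.19 e at the transition state and C5 with a charge of -0.17 e.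

The answer: a barrier of 62.0 kcal/mol in electronic energy at B3LYP-D3/TZVP in the gas phase (above the reactant as the data set optimised it on its own); C5-C4 at 2.04 Å and C8-C1 at 1.76 Å and C5-C8 at 2.08 Å at the transition state.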